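A: The forecaster saw the structures, the bonds that change, the level and the medium. It saw no number of the calculation. The drawing is this: `C1COC([c:2]2[c:3]([O:5][CH2:7][CH:4]=[CH2:1])[cH:10][cH:12][cH:8][cH:6]2)O1>>C1COC([C@:2]2([CH2:1][CH:4]=[CH2:7])[C:3](=[O:5])[CH:10]=[CH:12][CH:8]=[CH:6]2)O1`

B: What kind of step is that?

A: As drawn, from left to right, this step is a Claisen-type [3,3]-sigmatropic rearrangement of an allyl vinyl or allyl aryl ether, sulfide or amine.

B: Read the atoms off for me.

A: C2 carries the dioxolane ring, and C3 carries O5, the ether oxygen of the allyl chain. C2-C1 forms and O5-C7 breaks. C3-O5 rises to a double bond, C7-C4 rises to a double bond, and C4-C1 drops to a single bond. Inside the six-membered carbon ring, C10-C12 and C8-C6 rise to double bonds.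

B: And what does the ring look like in the product?

A: In the product C2 holds four carbon neighbours, and C3 is a carbonyl carbon.

B: How high did the forecaster go from there?

A: The forecaster reasoned that the quaternary C2 would keep the ring from tautomerising back to a benzene ring, and that the step would therefore be uphill. The forecaster expected the acetal on C2 to hinder the approach of C1. Both effects should lift the barrier above that of an unsubstituted allyl aryl ether.

B: And the geometry at the top of the climb?

A: The forecaster pictured C2-C1 still long at that point, with O5-C7 already stretched. One bond far from formed and another well along in breaking should place the transition state centrally between reactant and product.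

B: Now the calculation. What are the energies counted against?

A: Energies first: unless something else is named, an energy here is a free energy (harmonic, 1 atm) at PBE0-D3(BJ)/def2-SVP on geometries from B3LYP-D3(BJ)/def2-SVP in the gas phase and a barrier is counted from the minimum at the reactant end of the path. For this step the calculation gives a barrier of 35.0 kcal/mol at PBE0-D3(BJ)/def2-SVP//B3LYP-D3(BJ)/def2-SVP in the gas phase, in free energy (harmonic, 1 atm), above the minimum at the reactant end of the path. The blind forecast of 35.0 kcal/mol for the barrier in free energy (harmonic, 1 atm) above the minimum at the reactant end of the path at PBE0-D3(BJ)/def2-SVP//B3LYP-D3(BJ)/def2-SVP in the gas phase was exactly right, which counts as a hit.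

B: And the far end of the path?

A: The step comes with a reaction energy of 10.0 kcal/mol at PBE0-D3(BJ)/def2-SVP//B3LYP-D3(BJ)/def2-SVP in the gas phase, in free energy (harmonic, 1 atm), between the minima at the two ends of the path.

B: Take the new bond next.

A: The optimised structure has C2-C1 at 2.24 Å at the transition state, on the way to C2-C1 at 1.58 Å at the product end of the path. The blind forecast of 2.30 Å for C2-C1 at the transition state was 0.06 Å too long, which counts as a hit.

B: And the bond to oxygen?

A: That one starts from O5-C7 at 1.43 Å at the reactant end of the path and stands at O5-C7 at 2.14 Å at the transition state. The forecast of 2.05 Å for O5-C7 was 0.09 Å too short, which counts as a hit.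

B: What motion carries the molecule over the top?

A: The saddle point has a single imaginary frequency of 344i cm-1. C2-C1 makes up 45% of the stretching of the two forming and breaking bonds in the imaginary mode, and O5-C7 makes up 55% of the stretching of the two forming and breaking bonds in the imaginary mode.

B: Does the path stop anywhere on its way?

A: The path runs in one stage. Along the path O5-C7 changes before C2-C1.

B: How far have the bonds come?

A: First the terms: bond orders are Wiberg bond orders in the IAO basis and charges are IAO charges, at B3LYP-D3(BJ)/def2-SVP. The two bonds in question show C2-C1 with a bond order of 0.34 at the transition state and O5-C7 with a bond order of 0.29. C2-C1 stands at 37% of its change in bond order, and O5-C7 stands at 69% of its change in bond order. At the transition state, C2-C1 is less advanced than O5-C7.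

B: What about the bonds that gain double-bond character?

A: The carbonyl bond and the new alkene bond carry C3-O5 with a bond order of 1.44 at the transition state and C7-C4 with a bond order of 1.51. In the carbon ring there are C10-C12 with a bond order of 1.60 and C8-C6 with a bond order of 1.59.

B: And the charges at the ends of the breaking bond?

A: O5 carries -0.35 e on O5 at the reactant end of the path and then -0.46 e on O5 at the transition state. At the other end, C7 has -0.04 e on C7 at the reactant end of the path and then -0.15 e on C7 at the transition state.

B: Where does all this put the transition state between the two ends?

A: On average the two forming and breaking bonds stand at 53% of their change in bond order. The blind forecast that the transition state would be central holds: the transition state is central.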